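Read as drawn, the azide `Fc1cccc([N:9]=[N+:4]=[N-:5])c1` carries a phenyl ring on N9, with a fluorine meta to that nitrogen. N4 stands in the middle of the chain and N5 at its end, and neither bears a substituent. The alkyne `c1cc([C:3]#[CH:8])co1` has a furan ring on C3, and C8 bears a hydrogen. Of the four atoms that must find new partners, N9 and C3 are the two that carry rings, while N5 and C8 carry none.

Both ends of the azide must bond to the alkyne, and the two alkyne carbons can be assigned to them in two ways. One way, drawn as `Fc1cccc([N:9]=[N+:4]=[N-:5])c1.c1cc([C:3]#[CH:8])co1>>Fc1cccc(-[n:9]2[n:4][n:5][c:3](-c3ccoc3)[cH:8]2)c1`, is named substituted carbon at terminal nitrogen: N9-C8 and N5-C3 form, and the furan-bearing carbon ends up bonded to N5. The other, drawn as `Fc1cccc([N:9]=[N+:4]=[N-:5])c1.c1cc([C:3]#[CH:8])co1>>Fc1cccc(-[n:9]2[n:4][n:5][cH:8][c:3]2-c2ccoc2)c1`, is named substituted carbon at substituted nitrogen: N9-C3 and N5-C8 form, and the furan-bearing carbon ends up bonded to the nitrogen that carries the fluorinated ring.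

What can be expected from these structures alone? The forecaster reasoned that the furan ring would make the alkyne a mild donor, with its highest occupied orbital polarised toward C8. It reasoned that the accepting orbital of the azide would have its larger lobe on N5, and it expected that matching these lobes would pair N5 with C8. The forecaster judged that this electronic preference would be weak. The forecaster pictured the two rings brought together wherever N9 joins C3, and it expected them to twist away from each other and give up some conjugation. The forecaster argued that this cost would slightly outweigh the orbital match. The forecaster expected that the substituted carbon at terminal nitrogen path would have the lower barrier, and it guessed a size for the gap between the two.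

Here the level is ωB97M-V/def2-TZVP//B3LYP-D3(BJ)/def2-SVP in the gas phase, energies are told in electronic energy and a barrier is measured from the separated molecules, save where something else is named. The blind forecast that the substituted carbon at terminal nitrogen path would have the lower barrier does not hold: the barrier in electronic energy above the separated molecules at ωB97M-V/def2-TZVP//B3LYP-D3(BJ)/def2-SVP in the gas phase on the substituted carbon at terminal nitrogen path, 20.5 kcal/mol, is higher than that on the substituted carbon at substituted nitrogen path, 19.1 kcal/mol. As for the size of the separation, the blind forecast of 1.5 kcal/mol for the gap by which the substituted carbon at terminal nitrogen path would lie below the other, both barriers taken in electronic energy above the separated molecules at ωB97M-V/def2-TZVP//B3LYP-D3(BJ)/def2-SVP in the gas phase, came out 2.9 kcal/mol too large. In the calculation, the barrier in electronic energy above the separated molecules at ωB97M-V/def2-TZVP//B3LYP-D3(BJ)/def2-SVP in the gas phase of the substituted carbon at terminal nitrogen path lies 1.4 kcal/mol above that of the substituted carbon at substituted nitrogen path, and the substituted carbon at substituted nitrogen path is favoured over the substituted carbon at terminal nitrogen path, of the paths computed.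

Where do the two transition states differ in structure? For what comes next, the bond orders are of Wiberg's kind, in the IAO basis and the charges are IAO charges, at B3LYP-D3(BJ)/def2-SVP. As to position along the reaction coordinate, the transition state is early in both paths. Turning to the new bonds on the path that joins N9 to C8, N9-C8 at the transition state of the substituted carbon at terminal nitrogen path, 2.19 Å, and N5-C3, 2.20 Å, are about the same. N5-C3 and N9-C8 are about equally far along at the transition state of the substituted carbon at terminal nitrogen path. On the path that joins N9 to C3, N5-C8 at the transition state of the substituted carbon at substituted nitrogen path, 2.06 Å, is shorter than N9-C3, 2.33 Å.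

The terminal nitrogen offers a direct comparison of charge: the charge on N5 at the transition state of the substituted carbon at substituted nitrogen path, -0.13 e, and that at the transition state of the substituted carbon at terminal nitrogen path, -0.14 e, are about the same. The unsubstituted alkyne carbon shows -0.19 e on C8 at the transition state of the substituted carbon at terminal nitrogen path and -0.20 e on C8 at the transition state of the substituted carbon at substituted nitrogen path. The furan-bearing carbon shows -0.04 e on C3 at the transition state of the substituted carbon at terminal nitrogen path and 0.00 e on C3 at the transition state of the substituted carbon at substituted nitrogen path.

Each path ends in its own product, `Fc1cccc(-n2cc(-c3ccoc3)nn2)c1` and `Fc1cccc(-n2nncc2-c2ccoc2)c1`, and the reaction energy in electronic energy between the separate, relaxed molecules of the two sides at ωB97M-V/def2-TZVP//B3LYP-D3(BJ)/def2-SVP in the gas phase on the substituted carbon at substituted nitrogen path, -70.6 kcal/mol, and that on the substituted carbon at terminal nitrogen path, -71.5 kcal/mol, are about the same. A second pair of barriers comes from the method used for the geometries: the barrier in electronic energy above the separated molecules at B3LYP-D3(BJ)/def2-SVP in the gas phase on the substituted carbon at terminal nitrogen path, 14.7 kcal/mol, is higher than that on the substituted carbon at substituted nitrogen path, 12.8 kcal/mol.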